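`FC(F)(F)[C:3]#[N+:6][O-:2].COC[CH:5]=[CH2:7]>>COC[C@@H:5]1[O:2][N:6]=[C:3](C(F)(F)F)[CH2:7]1`

`CC(C)[C:3]#[N+:6][O-:2].COC[CH:5]=[CH2:7]>>COC[C@H:5]1[O:2][N:6]=[C:3](C(C)C)[CH2:7]1`

As drawn, from left to right, either reaction is a 1,3-dipolar cycloaddition of a nitrile oxide to an alkene.

What stays the same in both reactions is the alkene partner, allyl methyl ether, with its terminal double bond between C5 and the methylene end C7; C5 carries a methoxymethyl group. The other partner in each reaction is a nitrile oxide, a chain of three atoms in which C3 is triply bonded to N6, and N6 is singly bonded to O2. N6 bears a formal positive charge and O2 a formal negative one. In both the trifluoromethyl member and the isopropyl member, two new bonds form: C3-C7 joins the nitrile oxide carbon to the methylene end, and O2-C5 joins the oxygen to the substituted alkene carbon. No bond is drawn as breaking outright. C7-C5 drops to a single bond. The one group that is changed sits on C3: a trifluoromethyl group in the trifluoromethyl member and an isopropyl group in the isopropyl member. C3 is one end of the new C3-C7 bond, so the changed group stands directly on an atom that gains a bond. Each product is an isoxazoline, a neutral five-membered ring of O2, N6, C3, C7 and C5, drawn with a double bond between C3 and N6.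

The numbers compared are barriers at B3LYP-D3(BJ)/def2-SVP in the gas phase; at 1.0 kcal/mol or less a gap counts as too close to call; both kinds of energy rest on the geometries computed at B3LYP-D3(BJ)/def2-SVP, and the harmonic frequencies are computed there too; a barrier means, for both members, the height above the separated molecules; a free energy here means 298.15 K and an ideal gas at 1 atm for every molecule; from two separated molecules a barrier in free energy also counts the free motion that is lost when the two move as one at the saddle point, which the electronic energy leaves out.

The barriers in electronic energy are 6.2 kcal/mol for the trifluoromethyl member and 8.1 kcal/mol for the isopropyl member, a gap of 1.9 kcal/mol with the trifluoromethyl member as the lower.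

For the trifluoromethyl member the barrier in free energy is 19.9 kcal/mol, for the isopropyl member it is 21.6 kcal/mol; between the two lies a gap of 1.7 kcal/mol, the trifluoromethyl member being the lower.

The barriers move by +13.7 kcal/mol for the trifluoromethyl member and by +13.5 kcal/mol for the isopropyl member between electronic energy and free energy: the gap (the isopropyl member's barrier less the trifluoromethyl member's) goes from +1.9 kcal/mol to +1.7 kcal/mol and so moves by 0.2 kcal/mol.

With 781 pairs of 884 reactions of this class counted, a gap moves by 0.4 kcal/mol in the median where a barrier moves by 13.0 kcal/mol (sizes alone), and by 0.8 kcal/mol or less in eight pairs of ten; of the 445 pairs whose gap is called in electronic energy, the order in free energy is the same in 367, the reverse in none and too close to call in 78; this pair is among those counted.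

As for a further pair of this class, what the gap is in electronic energy serves as the estimate in free energy, and eight of ten stay within 0.8 kcal/mol of that; the barriers themselves move at least twice as far: 13.0 kcal/mol in the median against 0.4 kcal/mol; the 0.8 kcal/mol comes from the spread of the gaps' moves and says nothing of the error of the harmonic treatment.

With 0.2 kcal/mol, the move of this pair's gap lies within the allowance of 0.8 kcal/mol; the trifluoromethyl member has the lower barrier in electronic energy and in free energy alike: the order holds.

How often such an estimate holds was counted on some computed cases of the class; for further cases it may hold less often.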